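Let us begin with what is drawn. The first partner is `CC1(C)O[CH:2](C)[C:7]1=O`, a ring of four atoms made of one oxygen and three carbons. C7 is the carbonyl carbon of that ring. C2 sits next to it and bears a hydrogen, a methyl group and the ring oxygen. On the other side of the oxygen stands a carbon with two methyl groups, and that carbon is joined to C7 as well. The second partner is ethylene, `[CH2:6]=[CH2:1]`, with two methylene ends, C6 and C1. The product is `CC1(C)O[CH:2](C)[CH2:6][CH2:1][C:7]1=O`, a ring of six atoms in which the two ethylene carbons stand between C2 and C7.

We can read the bookkeeping straight off these drawings. C2-C6 forms. C1-C7 forms. C2-C7 breaks. C1-C6 drops to a single bond. At the transition state the reacting atoms make a ring of four atoms.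

What would one expect from the structures alone? The forecaster reasoned that pushing an alkene into a saturated carbon-carbon bond in a single pass is an electronically mismatched event, so the climb should cost much above an ordinary carbonyl addition. The forecaster pictured positive character on C2 supported by the neighbouring oxygen as the ring bond stretches. It reasoned that ethylene would therefore make contact at C2, so that C2-C6 should change before C2-C7. The forecaster thought the closure at C7 would come afterwards on the descent, which should give the path two stages through one saddle point. The forecaster judged that the saddle point should lie midway along the bond changes.

Now we walk the path, and we need our conventions on the board. For the energies, barriers are counted from the complex of the two partners; unless something else is named they are given in electronic energy, in the gas phase, at B3LYP-D3(BJ)/def2-SVP. For the bonds, bond orders are Wiberg bond orders in the IAO basis.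

We look at the reactant end and ask where the ethylene carbons stand relative to C2 and C7: 4% into the stretch of the path in which the bonds change, the electronic energy at B3LYP-D3(BJ)/def2-SVP in the gas phase stands at 31.5 kcal/mol above the complex of the two partners; C2-C6 is 2.73 Å long (bond order 0.01), C1-C7 is 2.42 Å long (0.08), C2-C7 is 1.64 Å long (0.86).

Next we ask how high the top is. The calculation puts it at a barrier of 62.7 kcal/mol in electronic energy above the complex of the two partners at B3LYP-D3(BJ)/def2-SVP in the gas phase. On the same geometries the second method gives a barrier of 64.9 kcal/mol in electronic energy above the complex of the two partners at ωB97M-V/def2-TZVP//B3LYP-D3(BJ)/def2-SVP in the gas phase. As for the height, the blind forecast of 55.0 kcal/mol for the barrier in electronic energy above the complex of the two partners at B3LYP-D3(BJ)/def2-SVP in the gas phase came out 7.7 kcal/mol too low.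

Where on the path does this top lie? In the computed path, the transition state lies at 44% of the stretch of the path in which the bonds change. The blind forecast that the transition state would be central does not hold: judged by how far the bond changes have come, the transition state is early.

Which of the two bonds at C2 moves when? For the old ring bond, C2-C7 is half changed at 44% of the stretch of the path in which the bonds change, and for the new one, C2-C6 is half changed at 60% of that stretch. Turning to the sequence: the blind forecast that C2-C6 would change before C2-C7 along the path does not hold: along the path C2-C7 changes before C2-C6.

On the form of the path itself, the forecast that the path would run in two stages does not hold: the path runs in one stage.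

We finish at the product end, with our eyes on the distance that remains between C2 and C6: 97% into the stretch of the path in which the bonds change, the electronic energy at B3LYP-D3(BJ)/def2-SVP in the gas phase stands at 0.1 kcal/mol above the complex of the two partners; C2-C6 is 1.90 Å long (bond order 0.85), C1-C7 is 1.50 Å long (0.98), C2-C7 is 2.35 Å long (0.04). The forecast that the closure at C7 would follow the contact at C2 does not hold: here, as at the reactant end, C1-C7 is ahead of C2-C6.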